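In `C[N-:5][N+:2]#[C:6]C(F)(F)F.[CH:9]#[CH:7]>>C[n:5]1[n:2][c:6](C(F)(F)F)[cH:9][cH:7]1`, two bonds have to be made, C6-C9 and N5-C7, and nothing has to be broken outright; what gives way is bond order, in the triple bonds C6-N2 and C9-C7, which end up as bonds of a ring. The step drawn here, read from left to right, is a 1,3-dipolar cycloaddition of a nitrile imine to an alkyne. The left-hand molecule is `C[N-:5][N+:2]#[C:6]C(F)(F)F`, a short open chain. A methyl group sits on N5, which carries the formal negative charge. N5 is bonded to N2, which carries the formal positive charge. N2 is joined by a triple bond to C6, and C6 bears a trifluoromethyl group. The chain has two reacting ends, N5 and C6, with N2 between them. The partner is `[CH:9]#[CH:7]`, ethyne: two carbons, C9 and C7, joined by a triple bond, each carrying a single hydrogen. Nothing else sits on either carbon, so the two ends of this molecule are alike as drawn, and the labels alone tell them apart. C6 meets C9 at one end of the chain, and N5 meets C7 at the other. The product `C[n:5]1[cH:7][cH:9][c:6](C(F)(F)F)[n:2]1` is a pyrazole: the new bonds C6-C9 and N5-C7 close a ring of five atoms, N5, N2, C6, C9 and C7, and the formal charges are gone. In that ring N5 keeps its methyl group, C6 its trifluoromethyl group, and C9 and C7 their hydrogens, while N2 bears no substituent and is bonded to C6 and N5 alone. On geometries from B3LYP-D3(BJ)/def2-SVP throughout: electronic energies in the gas phase, with barriers from the separated molecules. +2.8 kcal/mol: by so much this step's barrier moves from B3LYP-D3(BJ)/def2-SVP, 3.2 kcal/mol, to B3LYP-D3(BJ)/def2-TZVP, 6.0 kcal/mol. For that change the class's median is +2.5 kcal/mol over 103 steps computed alike; eight of ten lie between +2.0 kcal/mol and +3.6 kcal/mol; this step lies inside that span. What to allow for on a next step of this class computed alike: 1.1 kcal/mol around the barrier at B3LYP-D3(BJ)/def2-SVP with the class's median added, as in eight of ten or more of these steps. For this step too the sum came within the allowance: 5.7 kcal/mol, 0.3 kcal/mol from its barrier at B3LYP-D3(BJ)/def2-TZVP; taken as it is, the barrier at B3LYP-D3(BJ)/def2-SVP misses that at B3LYP-D3(BJ)/def2-TZVP by 2.8 kcal/mol; this step is itself among the 103 steps counted.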